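`CC1(C)C[C@@H:4]2[CH:7]=[N:1][C@H:6]1[N:3]=[N:2]2>>CC1(C)C[CH:4]=[CH:7][N:1]=[CH:6]1.[N:2]#[N:3]`

`C[C@]1([Si](C)(C)C)C[C@H:4]2[CH:7]=[N:1][C@@H:6]1[N:3]=[N:2]2>>C[C@]1([Si](C)(C)C)C[CH:4]=[CH:7][N:1]=[CH:6]1.[N:2]#[N:3]`

The two reactions shown share their class: either one, taken from left to right as drawn, is a retro-Diels-Alder loss of dinitrogen from the bridged adduct of an azine and an alkene or allene.

Both reactions share one bridged core. In the methyl member and in the trimethylsilyl member alike, the left-hand side is a single bicyclic molecule with C4 and C6 as its bridgeheads. Three bridges of two atoms run between them: C7 and N1, joined by a double bond; N2 and N3, also joined by a double bond; and a methylene carbon on C4 joined to a quaternary carbon on C6. The right-hand side of each holds two separate molecules: dinitrogen and a ring of six atoms, one of them nitrogen. C4-N2 and N3-C6 are the two bonds that break. N2-N3, double on the left-hand side, is triple on the right-hand side. C4-C7 rises to a double bond, C6-N1 rises to a double bond, and N1-C7 drops to a single bond. The one changed group stands on the quaternary carbon: the methyl member has two methyl groups there, the trimethylsilyl member one methyl group and one trimethylsilyl group. That carbon is bonded to C6 on both sides, and the methylene carbon separates it from C4. The changed group therefore stands next to C6, an atom whose bonds change.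

The four numbers rest on the structures optimised at B3LYP-D3(BJ)/def2-SVP; right-hand side less left-hand side, taken between the separate, relaxed molecules of the two sides: that is either member's reaction energy; only the level changes; the reaction energies stay electronic and in the gas phase; reaction energies are ranked with their signs, the more negative being the lower, and not ranked at 1.0 kcal/mol or less apart.

The methyl member has a reaction energy of -35.6 kcal/mol at B3LYP/def2-SVP, the trimethylsilyl member one of -36.9 kcal/mol; the trimethylsilyl member's reaction energy is the lower of the two, by 1.3 kcal/mol.

At B3LYP-D3(BJ)/def2-SVP the methyl member shows a reaction energy of -30.3 kcal/mol, the trimethylsilyl member one of -31.5 kcal/mol: a difference of 1.2 kcal/mol, and the trimethylsilyl member lies lower.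

Run the trimethylsilyl member's reaction forwards and the methyl member's backwards, on paper: the energy of that exchange is the trimethylsilyl member's reaction energy less the methyl member's.

As the level changes, the methyl member's reaction energy shifts by +5.3 kcal/mol, the trimethylsilyl member's by +5.4 kcal/mol; with its sign, the difference is -1.3 kcal/mol before and -1.2 kcal/mol after the change, 0.1 kcal/mol apart.

For this class the count runs over 416 pairs, which draw on 385 reactions: signs aside, the median is 5.3 kcal/mol for a reaction energy's shift and 0.3 kcal/mol for a difference's change, and 0.6 kcal/mol bounds the change in eight pairs out of ten; a lower member can be named at B3LYP/def2-SVP in 199 pairs: at B3LYP-D3(BJ)/def2-SVP the same member is lower in 170, the other in none, and the call is too close in 29; this pair is one of the pairs counted for the class.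

If a further pair from the class is to be judged, estimate the difference at B3LYP-D3(BJ)/def2-SVP by the one at B3LYP/def2-SVP; eight times out of ten the two lie within 0.6 kcal/mol; the ranking is kept in 170 of 199 ranked pairs; single reaction energies are shifted at least twice as much, 5.3 kcal/mol against 0.3 kcal/mol in the median; agreement between the two settings is counted; the accuracy of either level is a separate matter.

The rule, applied to this pair, misses by 0.1 kcal/mol, within the 0.6 kcal/mol allowed; at B3LYP/def2-SVP as at B3LYP-D3(BJ)/def2-SVP, the lower reaction energy belongs to the trimethylsilyl member.

How often such an estimate holds was counted on some computed cases of the class; for further cases it may hold less often.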